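The bonds to make and break stand in `C=[CH:2][CH:9]=O.C/[CH:3]=[CH:7]\N>>C=[CH:2][CH:3](C)[CH:7](N)[CH:9]=O`: C7-C9 and C3-C2 form, C9-C2 breaks. A class means here the same pattern of bonds that form, break or change their order, between the same elements; its members are steps of two public data sets, computed anew.

What are the two molecules? On the left you have `C=[CH:2][CH:9]=O`, propenal, a chain of three carbons ending in an aldehyde. C9 is the aldehyde carbon: it has a double bond to oxygen, one hydrogen and a single bond to C2. C2 is the inner carbon of the vinyl group, with one hydrogen and a double bond to the terminal methylene carbon. The partner is `C/[CH:3]=[CH:7]\N`, a propene with an amino group on one end of its double bond. Which groups stand where? C3 bears the methyl group, C7 bears the amino group, each has one hydrogen, and as drawn the methyl and amino groups lie cis across C7-C3.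

Now follow the atoms. C9-C2 is the single bond that joins the vinyl group to the formyl group, and it is lost. Which end of the partner receives which fragment? C9 bonds to C7, the carbon with the amino group, and C2 bonds to C3, the carbon with the methyl group. In the same step C7-C3 drops to a single bond. The carbon-oxygen double bond and the double bond of the vinyl group are drawn on both sides of the reaction. At the saddle point C2, C3, C7 and C9 form a ring of four atoms. And the product? You get `C=[CH:2][CH:3](C)[CH:7](N)[CH:9]=O`, an open chain: C3 now bears the vinyl group beside its methyl group, and C7 now bears the formyl group beside its amino group.

Counted from the separated molecules: electronic energies, gas phase, geometries from B3LYP-D3(BJ)/def2-SVP throughout. +0.3 kcal/mol: by so much this step's barrier moves from M06-2X/def2-TZVP, 57.9 kcal/mol, to ωB97M-V/def2-TZVP, 58.2 kcal/mol. That move has a median of +0.1 kcal/mol in its class (189 steps computed alike) and runs from -1.0 kcal/mol to +1.5 kcal/mol in eight of ten: this step lies inside that span. A small median move, +0.1 kcal/mol: what counts on a next step of this class computed alike is the allowance, 1.4 kcal/mol around the barrier at M06-2X/def2-TZVP with the median added: it held in eight of ten or more of these steps. On this step itself 57.9 kcal/mol with the median added gives 58.0 kcal/mol, 0.2 kcal/mol from the 58.2 kcal/mol at ωB97M-V/def2-TZVP: within that allowance; without the median added the miss is 0.3 kcal/mol; this step is itself among the 189 steps counted.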